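Student: How far off does a forecast made from the drawings alone come out for this fragmentation, and at which items?

Let us begin with what the forecaster could see, and what not. It saw the reactant `C=[C:3]([CH2:6]O)[CH2:1][C:8](=O)C=O` and the two products, `O=C[C:8](=O)[CH2:6]O` and `C=[C:3]=[CH2:1]`. It was told which bonds change, and it knew the method and the medium. It saw no length, no bond order and no energy.

The drawings themselves say this much. In the reactant, C3 carries a terminal methylene group, the hydroxymethyl carbon C6 and the methylene carbon C1. C1 is bonded to the ketone carbon C8, and C8 bears the aldehyde group. Between reactant and products, C6-C8 forms, while C6-C3 breaks and C1-C8 breaks. C1-C3 rises to a double bond. The four reacting atoms C1, C3, C6 and C8 form a ring of four atoms at the transition state.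

Now the reasoning. The forecaster reasoned that two carbon-carbon single bonds are given up for one new single bond and one new pi bond. It thought that C8 would have to be partly bonded to C1 and to C6 at once inside a tight ring of four. In the forecaster's view the two carbonyl groups would help only a little, by taking up some negative charge from the departing C1. The forecaster judged that the hydroxyl group on C6 would be a weak helper, and it reasoned that a saturated C6 would offer no delocalisation. On the energy of the products, the forecaster argued that the cumulated diene should be a costly product, so that the products should lie above the reactant. The forecaster concluded that the transition state should therefore be late. It expected C1-C8 to be largely broken there, and it expected C6-C8 to be still long and only partly made. From the ring, the lack of electronic help and the uphill balance, the forecaster expected a very high barrier, of the kind it would associate with forbidden shifts of saturated groups.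

Bond orders (Wiberg, IAO basis) and IAO charges are ours, at B3LYP-D3(BJ)/def2-SVP on the geometries of the RGD1 data set. The saddle point and the energies are that set's own: electronic energies at B3LYP-D3/TZVP in the gas phase, each side as the set optimised it, each molecule on its own. The set assigned the saddle point to this reaction with a trained classifier, and it reports no path followed from it at a DFT level.

Take the geometry of the ring before anything else. For the new bond, the optimised saddle point has C6-C8 measuring 2.10 Å at the transition state. On that distance, the forecast of 2.20 Å for C6-C8 came out 0.10 Å too long, which counts as a hit. The bond from C8 to its old partner comes next, and the same structure shows C1-C8 measuring 1.69 Å. The forecast of 2.15 Å for C1-C8 came out 0.46 Å too long. The third side of the ring is the bond from C6 to C3, and here C1-C8 at the transition state, 1.69 Å, is shorter than C6-C3, 2.66 Å.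

How far has each bond come in terms of bond order? For the bond that forms, C6-C8 has made 40% of its change in bond order at the transition state. For the two that break, C6-C3 has made 84% of its change in bond order, and C1-C8 has made 31% of its change in bond order. The bond that gains pi character shows a bond order of 1.29 for C1-C3. Setting the shares side by side, at the transition state, C6-C3 is further along than C6-C8, and at the transition state, C1-C8 is less advanced than C6-C3. The spread among them is expressed by a synchronicity of 0.68 at the transition state. As a single figure for the whole ring, on average the three forming and breaking bonds stand at 52% of their change in bond order at the transition state. As to where the saddle point stands between the two sides, the blind forecast that the transition state would be late does not hold: this is a central transition state.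

The energies remain. For the balance between the two sides, the data set has a 37.0 kcal/mol reaction energy. For the way back there is a reverse barrier of 56.7 kcal/mol above the separate products. In the forward direction the calculation gives a 93.7 kcal/mol barrier above the reactant. Here the blind forecast of 65.0 kcal/mol for the barrier came out 28.7 kcal/mol too low.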